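What barrier and what transition state belong to the step `C[C:8]1=[C:3](c2cccc(F)c2)[CH2:6][S:7](=O)(=O)[CH2:5]1>>C[C:8]([C:3](c1cccc(F)c1)=[CH2:6])=[CH2:5].O=[S:7]=O`?

The forecaster could see the drawn structures, the bonds that change, the level and the medium, and it could see no number of the calculation. In `C[C:8]1=[C:3](c2cccc(F)c2)[CH2:6][S:7](=O)(=O)[CH2:5]1` the ring has five atoms: S7, C5, C8, C3 and C6. The sulfur atom S7 bears two oxygens, a methyl group sits on C8, and a fluorinated aryl group sits on C3. C6-S7 and C5-S7 break. C6-C3 rises to a double bond, C8-C5 rises to a double bond, and C3-C8 drops to a single bond. The products are the diene `C=C(C)C(=C)c1cccc(F)c1` and `O=S=O`.

As drawn, from left to right, this step is a cheletropic loss of sulfur dioxide from a 3-sulfolene to a diene.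

The forecaster reasoned that both carbon-sulfur bonds would break in the same event. It expected the cost to lie in stretching those two bonds while the new pi bonds would be only partly formed. The forecaster judged those bonds to be strong and the pi system to be partly developed at the saddle. It expected the methyl group and the aryl group to donate a little electron density. The aryl ring should also conjugate with the emerging pi bond at C3. Both influences should stabilise the transition state and take something off the barrier of the parent ring. The forecaster concluded with one figure for the barrier.

The forecaster reasoned that conjugation with the ring would reward earlier pi development next to the aryl-bearing carbon. C6-S7 should therefore be somewhat longer than C5-S7 at the saddle. The forecaster concluded that this stretching would place the transition state in the centre between reactant and product.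

The answer now turns to the calculation, beginning with the geometry. The relaxed reactant has C6-S7 measuring 1.83 Å at the reactant end of the path and C5-S7 measuring 1.83 Å. At the saddle point the structure has a single imaginary frequency of 297i cm-1, and the path has a single stage. The computed saddle has C6-S7 measuring 2.42 Å at the transition state. The forecast of 2.30 Å for C6-S7 came out 0.12 Å too short, which counts as a hit. The optimised structure also has C5-S7 measuring 2.17 Å. On this bond, the forecast of 2.22 Å for C5-S7 came out 0.05 Å too long, which counts as a hit. Set side by side, C6-S7 at the transition state, 2.42 Å, is longer than C5-S7, 2.17 Å.

On the height of the barrier, what follows is electronic energy at ωB97M-V/def2-TZVP on geometries from B3LYP-D3(BJ)/def2-SVP in the gas phase wherever nothing else is named, with each barrier counted from the reactant at its lowest located minimum. In the calculation, the barrier in electronic energy above the reactant at its lowest located minimum in the gas phase, always with the saddle point and the minima on both sides as optimised at B3LYP-D3(BJ)/def2-SVP, comes to 20.6 kcal/mol at B3LYP-D3(BJ)/def2-SVP, 31.2 kcal/mol at M06-2X/6-31G(d), 30.7 kcal/mol at ωB97X-D/6-311+G(d,p), 29.3 kcal/mol at ωB97X-D/def2-SVP and 35.0 kcal/mol at ωB97M-V/def2-TZVP. The blind forecast of 34.0 kcal/mol for the barrier in electronic energy above the reactant at its lowest located minimum at ωB97M-V/def2-TZVP//B3LYP-D3(BJ)/def2-SVP in the gas phase came out 1.0 kcal/mol too low, which counts as a hit. For the overall step the calculation gives a reaction energy of 19.4 kcal/mol in electronic energy between the separate, relaxed molecules of the two sides at ωB97M-V/def2-TZVP//B3LYP-D3(BJ)/def2-SVP in the gas phase. Two continuum media complete the energetic part of the answer. Going from the gas phase to a conductor-like polarizable continuum model of toluene at B3LYP-D3(BJ)/def2-SVP, in electronic energy, raises the barrier, counted from the reactant at its lowest located minimum, by 1.4 kcal/mol. Going from the gas phase to a conductor-like polarizable continuum model of acetonitrile at B3LYP-D3(BJ)/def2-SVP, in electronic energy, raises the barrier, counted from the reactant at its lowest located minimum, by 2.3 kcal/mol.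

What remains is the look of the transition state. The charges are IAO charges and the bond orders are of Wiberg's kind, in the IAO basis, at B3LYP-D3(BJ)/def2-SVP. The two bonds to sulfur appear as C6-S7 with a bond order of 0.30 at the transition state and C5-S7 with a bond order of 0.43, and the bond order of C5-S7 at the transition state, 0.43, is larger than that of C6-S7, 0.30. The carbon skeleton has C6-C3 with a bond order of 1.41 at the transition state, C8-C5 with a bond order of 1.30 and C3-C8 with a bond order of 1.42. For the sulfur atom the calculation has a charge of 1.92 e on S7 at the reactant end of the path and a charge of 1.52 e on S7 at the transition state. Its two carbon neighbours have a charge of -0.44 e on C6 at the reactant end of the path and a charge of -0.30 e on C6 at the transition state, then a charge of -0.45 e on C5 at the reactant end of the path and a charge of -0.35 e on C5 at the transition state.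

How does the imaginary mode divide its motion? C6-S7 makes up 50% of the stretching of the two breaking bonds in the imaginary mode, and C5-S7 makes up 50% of the stretching of the two breaking bonds in the imaginary mode. How far has each bond come? C6-S7 has covered 61% of the way to its product bond order at the transition state, and C5-S7 has covered 47% of the way to its product bond order. On average the two breaking bonds stand at 54% of their change in bond order, with a synchronicity of 0.86 at the transition state. The blind forecast that the transition state would be central holds: this is a central transition state.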